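`O=[c:4]1[o:3][c:7](-c2ccc(-c3cc(F)cc(F)c3)o2)[n:2][s:6]1>>O=[C:4]=[O:3].Fc1cc(F)cc(-c2ccc([C:7]#[N+:2][S-:6])o2)c1`

`O=[c:4]1[o:3][c:7](-c2ccc(Oc3ccccc3)o2)[n:2][s:6]1>>O=[C:4]=[O:3].c1ccc(Oc2ccc([C:7]#[N+:2][S-:6])o2)cc1`

The pair shown is made of two reactions of a single class: each time, from left to right as drawn, a loss of carbon dioxide from a 1,3,4-oxathiazol-2-one to a nitrile sulfide.

The 3,5-difluorophenyl member and the phenoxy member share one reacting core: a five-membered ring of C4, O3, C7, N2 and S6, with an exocyclic oxygen on C4 and a furan ring on C7. In each reaction the left-hand side is a single molecule built on this core. The right-hand side holds two molecules: carbon dioxide, made up of C4, O3 and the exocyclic oxygen, and a nitrile sulfide, in which the open chain of C7, N2 and S6 stands on the furan ring. Two bonds break, C7-O3 and S6-C4, and the five-membered ring is gone. No pair of atoms is bonded on the right-hand side that is unbonded on the left-hand side. What the right-hand side has instead is a triple bond at C7-N2 and a double bond at C4-O3, while N2 bears a formal positive charge and S6 a formal negative one.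

The one group that is changed stands on the furan carbon that does not bear C7. In the 3,5-difluorophenyl member this carbon carries a 3,5-difluorophenyl group, joined by a carbon-carbon bond; in the phenoxy member it carries a phenoxy group, joined through its oxygen. On the left-hand side the group stands further off from the atoms whose bonds change, on none of them and next to none, with the furan ring between it and C7. On the right-hand side it keeps this place in the nitrile sulfide.

A difference of 1.0 kcal/mol or less is too close to call; above that, the lower reaction energy is the more negative or less positive one; the level B3LYP-D3(BJ)/def2-SVP and electronic energy are common to the four reaction energies; both reaction energies are defined alike: the difference between the separate, relaxed molecules of the two sides, with the left-hand side subtracted; reactants and products keep their gas-phase structures, and the solvent model is applied to these in a single-point calculation.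

The 3,5-difluorophenyl member has a reaction energy of 13.3 kcal/mol in the gas phase, the phenoxy member one of 12.8 kcal/mol: a difference of 0.5 kcal/mol, too close to call.

The reaction energies in a conductor-like polarizable continuum model of acetonitrile are 12.4 kcal/mol (the 3,5-difluorophenyl member) and 11.0 kcal/mol (the phenoxy member): a difference of 1.4 kcal/mol, and the phenoxy member lies lower.

The difference, the phenoxy member's reaction energy less the 3,5-difluorophenyl member's, is what a formal exchange would cost or give: the phenoxy member's reaction forwards together with the 3,5-difluorophenyl member's backwards.

Between the gas phase and the conductor-like model of acetonitrile the shifts in reaction energy are -0.9 kcal/mol for the 3,5-difluorophenyl member, -1.8 kcal/mol for the phenoxy member; that takes the difference from -0.5 kcal/mol to -1.4 kcal/mol: a change of 0.9 kcal/mol.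

The count for this class covers 189 pairs built from 157 reactions: a reaction energy shifts by 2.4 kcal/mol in the median, a difference by 0.3 kcal/mol (sizes only); eight in ten differences change by 0.8 kcal/mol at most; ranking is possible in the gas phase for 50 pairs: in the conductor-like model of acetonitrile the ranking comes out the same in 33, opposite in none, too close to call in 17; the pairs counted for the class include this pair.

For one more pair from the class, the difference in the conductor-like model of acetonitrile can be put equal to the one in the gas phase, a rule that is off by 0.8 kcal/mol or less eight times out of ten; the ranking is kept in 33 of 50 ranked pairs; one reaction energy alone shifts by 2.4 kcal/mol in the median, at least double the 0.3 kcal/mol of a difference; whether the continuum model is right in itself, these counts do not say.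

The rule, applied to this pair, misses by 0.9 kcal/mol, outside the 0.8 kcal/mol allowed; and a ranking is possible in the conductor-like model of acetonitrile (the phenoxy member lower) but not in the gas phase.

How often such an estimate holds was counted on some computed cases of the class; for further cases it may hold less often.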